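`CC(=O)/[CH:1]=[N+:4](/C)[O-:7].FC(F)(F)[CH:6]=[CH2:9]>>CC(=O)[C@@H:1]1[N:4](C)[O:7][CH2:9][C@@H:6]1C(F)(F)F`

`CC(=O)/[CH:1]=[N+:4](/C)[O-:7].N#CC[CH:6]=[CH2:9]>>CC(=O)[C@@H:1]1[N:4](C)[O:7][CH2:9][C@@H:6]1CC#N`

One class holds both reactions shown: taken from left to right as drawn, either one is a 1,3-dipolar cycloaddition of a nitrone to an alkene.

One group separates the two reactions: C6 of the alkene carries a trifluoromethyl group in the trifluoromethyl member and a cyanomethyl group in the cyanomethyl member. On the left-hand side of each reaction stand two molecules. One is the nitrone, with an acetyl group on C1, a methyl group on N4, a formal positive charge on N4 and a formal negative charge on O7. The other is the alkene, in which C6 is double-bonded to the terminal carbon C9. On the right-hand side stands one molecule, with a ring of five atoms: C1, N4, O7, C9 and C6. It has two bonds that the left-hand side lacks, C1-C6 and O7-C9. C1-N4 drops to a single bond, and C6-C9 drops to a single bond. No pair of bonded atoms is parted, and the formal charges are gone. On both sides the changed group is attached directly to C6, an atom whose bonds change: C6 is one end of the new bond C1-C6 and one end of C6-C9. In the trifluoromethyl member the carbon attached to C6 carries three fluorine atoms; in the cyanomethyl member that carbon is a methylene, which carries the cyano group.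

What is compared throughout is the electronic reaction energy in the gas phase; either member's reaction energy is a difference between the separate, relaxed molecules of the two sides: right-hand side less left-hand side; structures are not part of the comparison: reactants and products are those optimised at B3LYP-D3(BJ)/def2-SVP for both levels; reaction energies are ranked with their signs, the more negative being the lower, and not ranked at 1.0 kcal/mol or less apart.

Taken at B3LYP-D3(BJ)/def2-SVP, the reaction energy is -26.0 kcal/mol in the trifluoromethyl member's case and -26.2 kcal/mol in the cyanomethyl member's; with a difference of 0.2 kcal/mol no lower member is named.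

The trifluoromethyl member's reaction energy at B3LYP-D3(BJ)/def2-TZVP amounts to -17.8 kcal/mol, the cyanomethyl member's to -19.1 kcal/mol; the cyanomethyl member's reaction energy is the lower of the two, by 1.3 kcal/mol.

The cyanomethyl member's reaction energy less the trifluoromethyl member's equals the energy of an exchange on paper, in which the cyanomethyl member's reaction runs forwards and the trifluoromethyl member's backwards.

On going from B3LYP-D3(BJ)/def2-SVP to B3LYP-D3(BJ)/def2-TZVP the reaction energy of the trifluoromethyl member shifts by +8.2 kcal/mol, the one of the cyanomethyl member by +7.1 kcal/mol; the difference was -0.2 kcal/mol and becomes -1.3 kcal/mol: a change of 1.1 kcal/mol.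

In this class, where 286 pairs of 353 reactions are counted, one reaction energy shifts by 7.1 kcal/mol and a pair's difference by 0.6 kcal/mol (median sizes); in eight pairs out of ten the difference changes by 1.1 kcal/mol at most; of 195 pairs with a lower member at B3LYP-D3(BJ)/def2-SVP, that member is still the lower at B3LYP-D3(BJ)/def2-TZVP in 176, the other one in none, and the call is too close in 19; this pair is one of the pairs counted for the class.

If a further pair from the class is to be judged, no correction is applied: the difference at B3LYP-D3(BJ)/def2-SVP is taken over at B3LYP-D3(BJ)/def2-TZVP, and eight times out of ten that misses by 1.1 kcal/mol or less; the ranking is kept in 176 of 195 ranked pairs; for a single reaction energy the median shift is 7.1 kcal/mol: at least twice a difference's 0.6 kcal/mol; whether either level is right in itself, these counts do not say.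

This pair: a change of 1.1 kcal/mol in the difference, within the 1.1 kcal/mol that covers eight pairs in ten; at B3LYP-D3(BJ)/def2-SVP no lower member can be named, while at B3LYP-D3(BJ)/def2-TZVP the cyanomethyl member lies lower.

How often such an estimate holds was counted on some computed cases of the class; for further cases it may hold less often.

For steps of this kind the more reliable ωB97M-V/def2-TZVP puts the reaction energy about 12 kcal/mol lower than B3LYP-D3(BJ)/def2-TZVP does.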